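As drawn, `COC(=O)[C:1](C#N)=[N+:7]=[N-:8]` carries a methyl ester group and a cyano group on C1, the carbon that is joined through N7 to the terminal nitrogen N8. Its partner `C[C:9]#[C:4]C(F)(F)F` is an alkyne with a methyl group on C9 and a trifluoromethyl group on C4. In the product `COC(=O)[C@:1]1(C#N)[N:7]=[N:8][C:9](C)=[C:4]1C(F)(F)F` the carbon C1 is bonded to C4 and the nitrogen N8 to C9, so that a five-membered ring results in which the trifluoromethyl group stands next to the carbon that bears the ester and cyano groups. Two bonds form, C1-C4 and N8-C9. The bond C1-N7 drops to a single bond, and the triple bond C4-C9 is drawn as a double bond in the product. At the saddle point the reacting atoms form a ring of five atoms, with the ester carbonyl group s-cis to the reacting C1-N7 double bond.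

The saddle point and the minima on both sides of it were optimised once; every other level enters as a single point on those structures. As for conventions, the level is B3LYP-D3(BJ)/def2-SVP in the gas phase and the energies are given in electronic energy, unless something else is named; a barrier is counted from the complex of the two partners. Two questions are then open for this case. By how much does the barrier differ when the energies are taken at one of the other levels? And how high is it at each of them?

The differences come before the values. For the one level, in electronic energy in the gas phase, the change from B3LYP-D3(BJ)/def2-SVP to M06-2X/def2-TZVP//B3LYP-D3(BJ)/def2-SVP raises the barrier, counted from the complex of the two partners, by 4.4 kcal/mol. For the other, in electronic energy in the gas phase, the change from B3LYP-D3(BJ)/def2-SVP to ωB97X-D/def2-SVP//B3LYP-D3(BJ)/def2-SVP raises the barrier, counted from the complex of the two partners, by 3.0 kcal/mol.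

The barriers themselves are given in the same order of levels: with the saddle point and the minima on both sides kept as optimised at B3LYP-D3(BJ)/def2-SVP, the barrier in electronic energy above the complex of the two partners in the gas phase comes to 23.7 kcal/mol at B3LYP-D3(BJ)/def2-SVP, 28.1 kcal/mol at M06-2X/def2-TZVP and 26.7 kcal/mol at ωB97X-D/def2-SVP.

The reaction energies remain. The geometry's own level yields a reaction energy of -31.9 kcal/mol in electronic energy between the minima at the two ends of the path at B3LYP-D3(BJ)/def2-SVP in the gas phase. The next level gives a reaction energy of -31.2 kcal/mol in electronic energy between the minima at the two ends of the path at M06-2X/def2-TZVP//B3LYP-D3(BJ)/def2-SVP in the gas phase. The remaining single points lead to a reaction energy of -38.6 kcal/mol in electronic energy between the minima at the two ends of the path at ωB97X-D/def2-SVP//B3LYP-D3(BJ)/def2-SVP in the gas phase.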